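`C/[CH:8]=[C:5](\N)[C@H:2](C)[OH:3]`

Notes on one allylic step, read from the drawing. C2 carries a methyl group, a hydrogen and the hydroxyl oxygen O3. Its neighbour C5 carries the amino group and no hydrogen. C8 carries a methyl group and a hydrogen, and it is joined to C5 by the double bond. The reaction as drawn: `C/[CH:8]=[C:5](\N)[C@H:2](C)[OH:3]>>C[C@H:8]([OH:3])/[C:5](N)=[CH:2]\C`

Reading across the arrow, O3 moves from C2 to C8. C8-O3 forms and C2-O3 breaks, while C5-C8 drops to a single bond and C2-C5 rises to a double bond. The amino group stays on C5, and each methyl group stays on its own carbon. O3, C2, C5 and C8 are the four atoms in play.

The forecaster pictured O3 sliding across the three-carbon unit and passing above C5. The forecaster argued that a shift of this type would be electronically disfavored, and it put its barrier estimate on that footing. The forecaster reasoned that the two ends would be nearly equivalent. It expected the breaking of C2-O3 and the forming of C8-O3 to run in step. It also expected the transition state at the midpoint of the path, with O3 roughly equidistant from C2 and C8. The forecaster saw no reason for a hidden intermediate or a shoulder, and it expected a single smooth stage.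

Now the path itself. Unless something else is named, an energy here is an electronic energy at B3LYP-D3(BJ)/def2-SVP in the gas phase, and a barrier is counted from the minimum at the reactant end of the path. The bond orders are of Wiberg's kind, in the IAO basis.

O3 is the atom to watch, with its bonds to C2 and C8: 26% into the stretch of the path in which the bonds change, the electronic energy at B3LYP-D3(BJ)/def2-SVP in the gas phase stands at 55.5 kcal/mol above the minimum at the reactant end of the path; C8-O3 is 2.39 Å long (bond order 0.12), C2-O3 is 1.93 Å long (0.70).

Where does the transition state lie? The transition state lies at 51% of the stretch of the path in which the bonds change.

Back to O3 and its two carbons at the saddle point: 51% into the stretch of the path in which the bonds change, the electronic energy at B3LYP-D3(BJ)/def2-SVP in the gas phase stands at 72.5 kcal/mol above the minimum at the reactant end of the path; C8-O3 is 2.23 Å long (bond order 0.37), C2-O3 is 2.24 Å long (0.36).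

On the position of the saddle point, the blind forecast that the transition state would be central holds: judged by how far the bond changes have come at the transition state, 51% on average (under 40% early, over 60% late), the transition state is central; the per cent of the stretch says where it lies on the way, which is another measure.

Do C2-O3 and C8-O3 change together or one after the other? The blind forecast that the two bonds would change together along the path has the numbers leaning against it: the bond orders put the breaking of C2-O3 ahead of the forming of C8-O3, though not by enough on every measure for a firm call.

The forecast that the path would run in one stage holds: along the path the bonds change in one stage.

Now the height of the saddle point. The calculation gives a barrier in electronic energy above the minimum at the reactant end of the path at ωB97M-V/def2-TZVP//B3LYP-D3(BJ)/def2-SVP in the gas phase that comes to 72.6 kcal/mol. Next to it stands a barrier in electronic energy above the minimum at the reactant end of the path at B3LYP-D3(BJ)/def2-SVP in the gas phase that comes to 72.5 kcal/mol. The blind forecast of 47.0 kcal/mol for the barrier in electronic energy above the minimum at the reactant end of the path at B3LYP-D3(BJ)/def2-SVP in the gas phase lies 25.5 kcal/mol under the calculated value.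

At 51% of the stretch of the path in which the bonds change the path is not yet at its end: the energy there lies 73.6 kcal/mol above the minimum at the product end of the path. The whole step has a reaction energy in electronic energy between the minima at the two ends of the path at B3LYP-D3(BJ)/def2-SVP in the gas phase that comes to -1.1 kcal/mol.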